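`c1ccc([C:5]#[N+:2][CH2-:8])cc1.Fc1c(F)c(F)c([C:4]#[CH:3])c(F)c1F>>Fc1c(F)c(F)c([C:4]2=[CH:3][CH2:8][N:2]=[C:5]2c2ccccc2)c(F)c1F`

`c1ccc([C:5]#[N+:2][CH2-:8])cc1.Brc1ccc([C:4]#[CH:3])cc1>>Brc1ccc([C:4]2=[CH:3][CH2:8][N:2]=[C:5]2c2ccccc2)cc1`

Each of the two reactions drawn here, read from left to right, is a 1,3-dipolar cycloaddition of a nitrile ylide to an alkyne.

The single change between the two structures lies on the alkyne: the pentafluorophenyl member carries a pentafluorophenyl ring on C4, and the 4-bromophenyl member carries a 4-bromophenyl ring on that same atom. In the pentafluorophenyl ring, fluorine occupies all five positions left free by the bond to C4. In the 4-bromophenyl ring, bromine stands on the ring carbon opposite that bond, and the other four free positions bear hydrogen. The ylide is the same molecule in both members: a phenyl ring sits on C5, a triple bond joins C5 to the positively charged N2, and N2 is bonded to C8, a methylene carbon with the formal negative charge. In each alkyne, a triple bond joins C4 to C3, and C3 bears one hydrogen. Two new bonds form in both reactions, C5-C4 and C8-C3, and none breaks as drawn. C4-C3 is drawn as a double bond in the product, and N2 and C5 are likewise joined by a double bond there. The changed group therefore stands directly on C4, an atom that gains a bond. Each product is a neutral five-membered ring of C5, C4, C3, C8 and N2, with the phenyl ring on C5, the changed group on C4, one hydrogen on C3 and two on C8.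

A barrier means, for both members, the height above the separated molecules; a gap is called only where it is larger than 1.0 kcal/mol; the kind of energy and the medium stay the same throughout: electronic energy, in the gas phase; the energies at both levels rest on the geometries optimised at B3LYP-D3(BJ)/def2-SVP. The pentafluorophenyl member's barrier stands at 3.2 kcal/mol and the 4-bromophenyl member's at 7.0 kcal/mol at M06-2X/def2-TZVP; between the two lies a gap of 3.8 kcal/mol, the pentafluorophenyl member being the lower. At ωB97M-V/def2-TZVP the calculation gives 4.1 kcal/mol for the pentafluorophenyl member and 7.5 kcal/mol for the 4-bromophenyl member; the pentafluorophenyl member's is the lower by 3.4 kcal/mol. The pentafluorophenyl member's barrier moves by +0.9 kcal/mol from M06-2X/def2-TZVP to ωB97M-V/def2-TZVP, the 4-bromophenyl member's by +0.5 kcal/mol; the gap between the two, counted as the 4-bromophenyl member's barrier less the pentafluorophenyl member's, changes from +3.8 kcal/mol to +3.4 kcal/mol, by 0.4 kcal/mol. With 173 pairs of 185 reactions of this class counted, the median size of a barrier's move is 0.4 kcal/mol, that of a gap's move 0.2 kcal/mol; 0.3 kcal/mol or less holds for eight of ten gaps; among the 101 pairs with a called gap at M06-2X/def2-TZVP the order is the same at ωB97M-V/def2-TZVP for 97, the other way round for none and too close to call for 4; this pair is among those counted. Should a further pair of this class come up, the gap at ωB97M-V/def2-TZVP is usually found within 0.3 kcal/mol of the gap at M06-2X/def2-TZVP; against a gap's 0.2 kcal/mol, a barrier's own median move is 0.4 kcal/mol: twice as much or more; none of these numbers says how accurate either level is. The gap of this pair moves by 0.4 kcal/mol, which lies beyond the 0.3 kcal/mol of eight in ten; the order of the two holds, with the pentafluorophenyl member the lower at M06-2X/def2-TZVP as at ωB97M-V/def2-TZVP.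

How often such an estimate holds was counted on some computed cases of the class; for further cases it may hold less often.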